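The reactant `CCC[C:1]1=[CH:7][C:5](=O)[C@H:4]1OC` holds a four-membered ring with a ketone in it. C4 bears the methoxy group and one hydrogen, and it is a stereocentre. It is bonded to the carbonyl carbon C5 on one side and to C1 on the other. C1 bears the propyl chain and carries the ring double bond to C7, which bears one hydrogen.

The reaction as drawn is `CCC[C:1]1=[CH:7][C:5](=O)[C@H:4]1OC>>CCC/[C:1]([CH:7]=[C:5]=O)=[CH:4]/OC`. One bond breaks, C5-C4, and with it the ring is gone. C1-C4 rises to a double bond, C5-C7 rises to a double bond, and C7-C1 drops to a single bond.

The step drawn here, read from left to right, is an electrocyclic ring opening of a cyclobutenone to a vinylketene.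

How high is the saddle point of this opening, and what exactly does that figure count? Unless something else is named, an energy here is an electronic energy at ωB97M-V/def2-TZVP on geometries from B3LYP-D3(BJ)/def2-SVP in the gas phase and a barrier is counted from the reactant at its lowest located minimum. The calculation finds a barrier of 38.5 kcal/mol above the reactant at its lowest located minimum, in electronic energy at ωB97M-V/def2-TZVP//B3LYP-D3(BJ)/def2-SVP in the gas phase for the ring to open.

From where else can the climb be counted? The path has a minimum of its own at the reactant end, and that minimum is a separate starting point. That start brings a barrier of 36.0 kcal/mol above the minimum at the reactant end of the path, in electronic energy at ωB97M-V/def2-TZVP//B3LYP-D3(BJ)/def2-SVP in the gas phase. Both figures belong to one and the same saddle point.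

What do other levels make of the same geometries? With the saddle point and the minima on both sides kept as optimised at B3LYP-D3(BJ)/def2-SVP, the barrier in electronic energy above the reactant at its lowest located minimum in the gas phase comes to 36.4 kcal/mol at B3LYP-D3(BJ)/def2-SVP, 37.7 kcal/mol at M06-2X/def2-TZVP, 39.6 kcal/mol at ωB97X-D/6-311+G(d,p) and 38.5 kcal/mol at ωB97M-V/def2-TZVP.

How does each of these stand against the level of the geometries themselves? For one of them, from B3LYP-D3(BJ)/def2-SVP to M06-2X/def2-TZVP//B3LYP-D3(BJ)/def2-SVP the barrier, counted from the reactant at its lowest located minimum, rises by 1.3 kcal/mol; both barriers are in electronic energy in the gas phase. In the same way, from B3LYP-D3(BJ)/def2-SVP to ωB97X-D/6-311+G(d,p)//B3LYP-D3(BJ)/def2-SVP the barrier, counted from the reactant at its lowest located minimum, rises by 3.2 kcal/mol; both barriers are in electronic energy in the gas phase.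

Where does the step lead once the saddle point is passed? The product `CCC/[C:1]([CH:7]=[C:5]=O)=[CH:4]/OC` is an open chain. The propyl group stands on C1 and the methoxy group on C4, at the two ends of the new double bond. The chain ends in C5, doubly bonded to both C7 and its oxygen.

The opening shows a reaction energy that comes to -8.1 kcal/mol between the minima at the two ends of the path, in electronic energy at B3LYP-D3(BJ)/def2-SVP in the gas phase.

The opening also shows a reaction energy that comes to -5.3 kcal/mol between the minima at the two ends of the path, in electronic energy at ωB97M-V/def2-TZVP//B3LYP-D3(BJ)/def2-SVP in the gas phase.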